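`N#CC/[CH:1]=[CH:4]/[CH2:5][B:2](Cl)Cl>>N#CC[C@H:1]([CH:4]=[CH2:5])[B:2](Cl)Cl`

`Fc1ccc(/[CH:1]=[CH:4]/[CH2:5][B:2](Cl)Cl)cc1>>Fc1ccc([C@@H:1]([CH:4]=[CH2:5])[B:2](Cl)Cl)cc1`

Each of the two reactions drawn here, read from left to right, is a 1,3-borotropic shift of an allylboron compound.

What stays the same in both reactions is the working part of the molecule: a chain of three carbons, C5, C4 and C1, with a boron atom, B2, on the end carbon C5. B2 carries two chlorine atoms, C5 is a methylene carbon, and a double bond joins C4 and C1. In the cyanomethyl member and the 4-fluorophenyl member alike, the B2-C1 bond forms and the B2-C5 bond breaks, all in one step. In that same step, C5-C4 rises to a double bond and C4-C1 drops to a single bond. The one group that is changed sits on C1, the atom that takes up the new bond to boron. In the cyanomethyl member it is a methylene carbon bearing a cyano group. In the 4-fluorophenyl member it is a benzene ring with a fluorine atom on the ring carbon opposite the point of attachment. Each product is an isomer of its reactant. C1 now holds one hydrogen, the changed group, the boron with its two chlorines, and a vinyl group made of C4 and C5, and it is a stereocentre as drawn.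

The geometries come from B3LYP-D3(BJ)/def2-SVP for both kinds of energy, the harmonic frequencies from the same level; every barrier below is computed at B3LYP-D3(BJ)/def2-SVP in the gas phase; the two barriers have the same kind of zero: the reactant at its lowest located minimum; a gap is called only where it is larger than 1.0 kcal/mol; the free energies are for 298.15 K, each molecule taken as an ideal gas at 1 atm.

In electronic energy, the cyanomethyl member has a barrier of 24.7 kcal/mol and the 4-fluorophenyl member one of 26.1 kcal/mol: the two lie 1.4 kcal/mol apart, and the cyanomethyl member has the lower barrier.

For the cyanomethyl member the barrier in free energy is 26.9 kcal/mol, for the 4-fluorophenyl member it is 28.0 kcal/mol: the two lie 1.1 kcal/mol apart, and the cyanomethyl member has the lower barrier.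

Going from electronic energy to free energy, the barrier of the cyanomethyl member moves by +2.2 kcal/mol, that of the 4-fluorophenyl member by +1.9 kcal/mol; with its sign, as the 4-fluorophenyl member's barrier less the cyanomethyl member's, the gap reads +1.4 kcal/mol and then +1.1 kcal/mol: a move of 0.3 kcal/mol.

Among 130 counted pairs that 95 reactions of the class form, 2.2 kcal/mol is the median size of a barrier's move and 0.5 kcal/mol that of a gap's; eight of ten gaps move by 0.9 kcal/mol or less; among the 88 pairs with a called gap in electronic energy the order is the same in free energy for 82, the other way round for none and too close to call for 6; the count takes in this pair too.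

If a further pair of this class is in question, the gap in electronic energy carries over to free energy as it is, within 0.9 kcal/mol in eight cases of ten; a barrier by itself moves by 2.2 kcal/mol in the median, at least twice as far as a gap (0.5 kcal/mol); these numbers are on the change of the kind of energy alone, not on how true the harmonic treatment is.

This pair's gap moves by 0.3 kcal/mol, within the allowance of 0.9 kcal/mol; the order of the two holds, with the cyanomethyl member the lower in electronic energy as in free energy.

How often such an estimate holds was counted on some computed cases of the class; for further cases it may hold less often.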